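Notes to self, starting at the reactant end, where the two molecules lie side by side and every bond is still as drawn. One partner is `CC(C)(C)[C:3]#[N+:5][CH2-:1]`. Its chain runs C1, N5, C3: C1 is a methylene carbon with a formal negative charge, N5 carries the formal positive charge, and C3 is triply bonded to N5 and holds the tert-butyl group. The other partner is `FC(F)(F)[C:6]#[CH:4]`, an alkyne in which C4 is the end with the hydrogen and C6 is the end with the trifluoromethyl group.

The product is `CC(C)(C)[C:3]1=[N:5][CH2:1][CH:4]=[C:6]1C(F)(F)F`, a ring of five atoms as drawn. Reading reactants against product: C3-C6 forms and C1-C4 forms, so each end of the three-atom chain picks up one alkyne carbon. C3-N5 drops to a double bond. C6-C4 drops to a double bond. The tert-butyl carbon and the trifluoromethyl carbon end up as neighbours in the ring, joined by C3-C6, while the methylene carbon is joined to the carbon that has the hydrogen.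

Questions to carry along the path. Does the ring close in a single pass, or is there a stop on the way? Where on the path does the transition state lie? How high is the climb? How do the two new bonds stand at the top?

Conventions, so I do not trip over them when rereading: by bond order is meant the Wiberg bond order in the IAO basis, and what follows is electronic energy at B3LYP-D3(BJ)/def2-SVP in the gas phase wherever nothing else is named, with each barrier counted from the complex of the two partners.

On the overall form of the path, the path runs in one stage. As for the location of the top, the transition state comes at 22% of the stretch of the path in which the bonds change, and judged by how far the bond changes have come, the transition state is early.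

At that point the things to look at are the two carbon-carbon gaps between the partners and the energy. In the computed path, 22% into the stretch of the path in which the bonds change, the electronic energy at B3LYP-D3(BJ)/def2-SVP in the gas phase stands at 2.7 kcal/mol above the complex of the two partners; C3-C6 is 2.53 Å long (bond order 0.17), C1-C4 is 2.54 Å long (0.19). For the two new bonds against each other, C1-C4 and C3-C6 are about equally far along at the transition state.

The height of the climb comes out as a barrier of 2.7 kcal/mol in electronic energy above the complex of the two partners at B3LYP-D3(BJ)/def2-SVP in the gas phase. A single-point energy on the same geometries yields a barrier of 3.9 kcal/mol in electronic energy above the complex of the two partners at ωB97M-V/def2-TZVP//B3LYP-D3(BJ)/def2-SVP in the gas phase.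

Past the top, each new bond has a marker of its own worth noting down. For the bond at the methylene end, C1-C4 reaches half of its change at 47% of the stretch of the path in which the bonds change. For the bond between the two substituted carbons, C3-C6 reaches half of its change at 55% of that stretch.

What remains is the product end of the stretch. The things to check there are the same two distances, now as ring bonds, their bond orders, and where the energy stands relative to the starting complex. Close to the end of the path, 98% into the stretch of the path in which the bonds change, the electronic energy at B3LYP-D3(BJ)/def2-SVP in the gas phase stands at 72.4 kcal/mol below the complex of the two partners; C3-C6 is 1.68 Å long (bond order 0.96), C1-C4 is 1.52 Å long (1.01).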